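`FC(F)[C:5]#[N+:1][CH-:4][C:10]1=[C:8]([CH3:6])CCC1>>FC(F)/[CH:5]=[N:1]/[CH:4]=[C:10]1/CCC[C:8]1=[CH2:6]`

`CCC[C:5]#[N+:1][CH-:4][C:10]1=[C:8]([CH3:6])CCC1>>CCC/[CH:5]=[N:1]/[CH:4]=[C:10]1/CCC[C:8]1=[CH2:6]`

As drawn, from left to right, either reaction is a [1,6] shift of hydrogen from a methyl group, cis to the dipole on the far carbon of the vinyl group, to the nitrile carbon of a C-vinyl nitrile ylide, giving a 2-azatriene.

Both reactions share one skeleton, a five-membered carbon ring with one double bond in it. In the starting molecule of the difluoromethyl member and of the propyl member alike, C8 of that double bond carries the methyl carbon C6, and C10 carries the ylide chain: C4, a carbon with one hydrogen and the formal negative charge, then N1 with the formal positive charge, then C5, joined to N1 by a triple bond. In both, H6 passes from the methyl carbon to the far end of the chain: H6-C6 breaks and H6-C5 forms. C6-C8 rises to a double bond, C10-C4 rises to a double bond, and C8-C10 drops to a single bond. The formal charges are gone in the drawn products. The one group that differs sits directly on C5, an atom that gains a bond in this step: a difluoromethyl group in the difluoromethyl member, a straight propyl group in the propyl member. Each product has a methylene end on C8, C10 double-bonded outside the ring to C4, and N1 double-bonded to C5, which now holds the former H6 and the group.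

No structure is optimised anew in the solvent model: the geometries are the gas-phase ones; every barrier below is an electronic energy at B3LYP-D3(BJ)/def2-SVP; the two barriers have the same kind of zero: the reactant at its lowest located minimum; gaps of 1.0 kcal/mol or less are left uncalled.

In the gas phase the barrier is 15.0 kcal/mol for the difluoromethyl member and 14.1 kcal/mol for the propyl member: the two lie 0.9 kcal/mol apart, too close to call.

The difluoromethyl member comes to a barrier of 15.9 kcal/mol in a conductor-like polarizable continuum model of toluene, the propyl member to one of 14.7 kcal/mol: the propyl member has the lower barrier, by 1.2 kcal/mol.

The difluoromethyl member's barrier moves by +0.9 kcal/mol from the gas phase to the conductor-like model of toluene, the propyl member's by +0.6 kcal/mol; the gap between the two, counted as the propyl member's barrier less the difluoromethyl member's, changes from -0.9 kcal/mol to -1.2 kcal/mol, by 0.3 kcal/mol.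

Taking the counted pairs of the class together, 162 pairs of 148 reactions, 0.6 kcal/mol is the median size of a barrier's move and 0.1 kcal/mol that of a gap's; eight of ten gaps move by 0.3 kcal/mol or less; the order that is called in the gas phase, in 55 pairs, stands in the conductor-like model of toluene in 50, is turned round in none and is too close to call in 5; this pair is one of those counted.

When a further pair of the class is taken up, take the gap in the gas phase as the estimate of the gap in the conductor-like model of toluene, usually to within 0.3 kcal/mol; a single barrier is another matter: its median move, 0.6 kcal/mol, is at least twice the gap's, 0.1 kcal/mol; these numbers are on the change of medium alone, not on how true the continuum model is.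

This pair's gap moves by 0.3 kcal/mol, within the allowance of 0.3 kcal/mol; and an order that cannot be called in the gas phase is called in the conductor-like model of toluene: the lower barrier is the propyl member's.

How often such an estimate holds was counted on some computed cases of the class; for further cases it may hold less often.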